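The bonds that have to be made and broken carry their atom labels in the reaction `O=[C:2]1CC[CH2:3][CH2:4]1>>O=[CH:2]CC[CH:3]=[CH2:4]`. The steps of one class all share one pattern of changing bonds between the same elements; in this step a carbon-hydrogen bond forms, a carbon-carbon bond breaks, a carbon-hydrogen bond breaks and a carbon-carbon single bond becomes a double bond; the members are steps that start from one molecule, taken from two public data sets and computed anew. Membership goes by the changing bonds and by which of them share an atom, not by what else the molecule bears; the largest member has 10 non-hydrogen atoms.

The reactant is cyclopentanone, a saturated ring of five carbon atoms with one carbonyl group. C2 is the carbonyl carbon: it bears the oxygen and is bonded in the ring to C4 and to an unlabelled methylene group. C4 is a methylene group between C2 and C3. C3 is a methylene group as well, and one of its two hydrogens is H3. Two unlabelled methylene groups link C3 to C2 along the other side of the ring. In the step, H3 passes from C3 to C2: C3-H3 breaks and C2-H3 forms. C2-C4 breaks, which opens the ring, and C3-C4 rises to a double bond. At the saddle point the reacting atoms C2, C3, C4 and H3 form a ring of four atoms. The product is an open-chain aldehyde: C2 now bears the former H3 as its aldehyde hydrogen, and the new double bond stands at the far end of the chain, where C3 bears one hydrogen and C4 is a terminal methylene group.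

Barriers from the minimum at the reactant end of the path, in electronic energy, in the gas phase, on geometries optimised at B3LYP-D3(BJ)/def2-SVP. This step's barrier reads 95.1 kcal/mol at M06-2X/def2-TZVP and 94.9 kcal/mol at ωB97M-V/def2-TZVP, a move by -0.2 kcal/mol. The class's own record, 309 steps computed alike: a median move of +0.2 kcal/mol, eight of ten from -1.6 kcal/mol to +1.3 kcal/mol: this step lies inside that span. A small median move, +0.2 kcal/mol: the allowance is what to mind; for a next step of this class computed alike, add the class's median to its barrier at M06-2X/def2-TZVP and allow 1.8 kcal/mol either way for the barrier at ωB97M-V/def2-TZVP: eight of ten or more of the counted steps lay inside. This step itself: 95.1 kcal/mol at M06-2X/def2-TZVP against 94.9 kcal/mol at ωB97M-V/def2-TZVP, 0.2 kcal/mol apart; with the median added 95.3 kcal/mol, 0.4 kcal/mol apart: within the allowance; on this step the median added makes the miss larger, not smaller. The 309 steps counted include this step.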